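Begin with the drawing, `COC(=O)C1=C(CC(=C(C(OC)=O)[C@H]1c1cc(ccc1)[N+](=O)[O-])N(C)[C:6]([O:4][C:3](C)([CH3:7])C)=[O:9])C>>N(C)(C1=C(C(=O)OC)[C@H](C(=C(C1)C)C(=O)OC)c1cccc(c1)[N+](=O)[O-])[C:6](=[O:4])[OH:9].[CH2:7]=[C:3](C)C`, and ask what sits on the reacting atoms. C3 bears two methyl groups besides C7, and C7 bears H7. O4 joins C3 to C6, and O9 is the carbonyl oxygen on C6. The third substituent on C6 is a nitrogen that carries a methyl group and a ring carbon. That ring carbon is double-bonded to a carbon with a methyl ester group.

What has to change? O9-H7 forms, while O4-C3 and C7-H7 break. C6-O9 drops to a single bond, C6-O4 rises to a double bond, and C3-C7 becomes a double bond.

In kind, the step is a loss of isobutene from a tert-butyl carbamate.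

What would one expect from these structures alone? The forecaster pictured a tight ion pair with a cation-like fragment at C3. It thought the three alkyl substituents on C3 would stabilise that charge. The forecaster reasoned that the nitrogen would make O9 more basic, and it thought the vinylic attachment would take back some of that benefit. The forecaster expected the ring, the nitrophenyl group and the remote esters to act as spectators. It argued that charge separation would get no help in the gas phase, and it counted that in its barrier estimate. The forecaster reasoned that the cationic centre would acidify the methyl group and that O9 would be a good acceptor. It expected H7 near the midpoint between C7 and O9, with C7-H7 stretched from its normal length.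

Each of these claims needs a number. How long are the two bonds that must break? The computed structure shows O4-C3 measuring 1.47 Å at the reactant end and C7-H7 at 1.09 Å in the path's first minimum. How long is the new bond once formed? The calculation returns an O9-H7 length of 0.98 Å at the product end.

And at the top of the barrier? The computed geometry has O9-H7 measuring 1.39 Å and O4-C3 at 2.20 Å and C7-H7 at 1.26 Å at the saddle point. The guess of 1.32 Å for O9-H7 turned out 0.07 Å too short. The forecast of 1.29 Å for C7-H7 proved 0.03 Å too long.

Is a length enough? For the bonding itself, Wiberg bond orders come from GFN2-xTB. Around H7 the calculation yields a bond order of 0.29 for O9-H7 at the saddle point and a bond order of 0.53 for C7-H7. The bond to the departing carbon comes with a bond order of 0.18 for O4-C3. What of the bonds at C6, and C3-C7? They show a bond order of 1.35 for C6-O9, a bond order of 1.45 for C6-O4 and a bond order of 1.37 for C3-C7.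

How high, then, is the barrier?

A neural network potential named OrbMol v2 gave the energies and geometries. The potential stands in for ωB97M-V with def2-TZVPD. Electronic energies were corrected by a small network taught on like steps at the potential's target DFT level. Values are gas-phase electronic energy, measured from the minimum at the start of the path. The step faces a 42.1 kcal/mol barrier. The blind guess of 40.0 kcal/mol for the barrier ended up 2.1 kcal/mol too low. A single starting conformer lies behind the barrier.

Where do the products lie? For them there is a 13.5 kcal/mol reaction energy from start to end of the path, the products staying together as one complex. The electronic energies hold no zero-point energy, and a hydrogen moves in this step.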